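Which way round does `CC#CBr` add to `Fc1c(F)c(F)c(C#[N+][S-])c(F)c1F`, and how do the two orientations compare?

Let us start with the bonds and read them off the labels. In `Fc1c(F)c(F)c([C:2]#[N+:6][S-:9])c(F)c1F` the chain runs C2, N6, S9, with the ring of five fluorines on C2. As drawn, N6 bears a positive formal charge and S9 a negative one. In `C[C:8]#[C:4]Br`, C8 carries the methyl group and C4 carries the bromine. Two new bonds have to form, one from C2 and one from S9, and each must reach an alkyne carbon. C2-N6 and C4-C8 are drawn as triple bonds in the starting structures and as ring bonds in the product. The product holds a five-membered ring with nitrogen and sulfur side by side.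

The fork lies in the pairing. Keep your eye on C4, the carbon with the bromine, as you read. On one path C2-C8 forms and S9-C4 forms, and the bromo-bearing carbon sits at sulfur: `Fc1c(F)c(F)c([C:2]#[N+:6][S-:9])c(F)c1F.C[C:8]#[C:4]Br>>C[c:8]1[c:2](-c2c(F)c(F)c(F)c(F)c2F)[n:6][s:9][c:4]1Br`. On the other path C2-C4 forms and S9-C8 forms, and the bromo-bearing carbon sits at carbon: `Fc1c(F)c(F)c([C:2]#[N+:6][S-:9])c(F)c1F.C[C:8]#[C:4]Br>>C[c:8]1[s:9][n:6][c:2](-c2c(F)c(F)c(F)c(F)c2F)[c:4]1Br`. Both paths begin from the same two molecules, both use C2 and S9 as the ends that bond, and both keep the fluorinated ring on C2. They differ in which alkyne carbon meets which end.

Three questions stand open. How far have the two new bonds come at each transition state? How high is each barrier? In what do the two transition states differ?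

To measure progress along a bond we need a convention: bond orders are Wiberg bond orders in the IAO basis and charges are IAO charges, at B3LYP-D3(BJ)/def2-SVP. Take the path with the bromo-bearing carbon at sulfur. C2-C8 has covered 16% of the way to its product bond order at the transition state of the bromo-bearing carbon at sulfur path, and S9-C4 has covered 19% of the way to its product bond order. Does one of the two bonds run ahead here? S9-C4 and C2-C8 are about equally far along at the transition state of the bromo-bearing carbon at sulfur path. Now turn to the path with the bromo-bearing carbon at carbon, and look at its pair of new bonds in the same way. C2-C4 has covered 17% of the way to its product bond order at the transition state of the bromo-bearing carbon at carbon path, and S9-C8 has covered 18% of the way to its product bond order. Does either bond run ahead on this path? At the transition state of the bromo-bearing carbon at carbon path, S9-C8 and C2-C4 are about equally far along. Where do these saddle points stand on the way from the starting molecules to the ring? The transition state is early in both paths.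

With the structures in view, we can turn to heights. Unless something else is named, an energy here is an electronic energy at ωB97M-V/def2-TZVP on geometries from B3LYP-D3(BJ)/def2-SVP in the gas phase, and a barrier is counted from the separated molecules. For the two orientations, the calculation says that going from the bromo-bearing carbon at carbon path to the bromo-bearing carbon at sulfur path raises the barrier in electronic energy above the separated molecules at ωB97M-V/def2-TZVP//B3LYP-D3(BJ)/def2-SVP in the gas phase by 2.8 kcal/mol, from 10.7 kcal/mol to 13.5 kcal/mol. The bromo-bearing carbon at carbon path is favoured over the bromo-bearing carbon at sulfur path, of the paths computed. A second pair of barriers belongs beside this pair, for you to read next to it: the barrier in electronic energy above the separated molecules at B3LYP-D3(BJ)/def2-SVP in the gas phase on the bromo-bearing carbon at sulfur path, 10.1 kcal/mol, is higher than that on the bromo-bearing carbon at carbon path, 7.6 kcal/mol. And what lies past the transition states? The two products are `Cc1c(-c2c(F)c(F)c(F)c(F)c2F)nsc1Br` and `Cc1snc(-c2c(F)c(F)c(F)c(F)c2F)c1Br`. In the calculation, the reaction energy in electronic energy between the separate, relaxed molecules of the two sides at ωB97M-V/def2-TZVP//B3LYP-D3(BJ)/def2-SVP in the gas phase on the bromo-bearing carbon at sulfur path, -91.5 kcal/mol, is higher than that on the bromo-bearing carbon at carbon path, -93.4 kcal/mol.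

Now to the transition states themselves. Look at the atoms of the forming ring, beginning with the carbons. One path shows C2 with a charge of 0.10 e at the transition state of the bromo-bearing carbon at sulfur path, C8 with a charge of -0.07 e and C4 with a charge of -0.20 e. The other shows C2 with a charge of 0.12 e at the transition state of the bromo-bearing carbon at carbon path, C8 with a charge of -0.01 e and C4 with a charge of -0.25 e. Sulfur comes next, bonding to a different alkyne carbon on each path. The charge on S9 at the transition state of the bromo-bearing carbon at sulfur path, 0.10 e, is more positive than that at the transition state of the bromo-bearing carbon at carbon path, 0.05 e. Does the barrier go along with the charge on S9?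

In this pair the lower barrier in electronic energy above the separated molecules at ωB97M-V/def2-TZVP//B3LYP-D3(BJ)/def2-SVP in the gas phase goes with the less positive charge on S9 at the transition state.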